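Could you walk me through this reaction, starting from the two molecules on the left?

Gladly, and we will take it slowly. We begin at the reactant end, where every bond is still as drawn on the left of this scheme: `COC(=O)[N-:9][N+:1](C)=[CH2:2].C1CC1[CH:8]=[CH2:6]>>COC(=O)[N:9]1[N:1](C)[CH2:2][C@@H:8](C2CC2)[CH2:6]1`. The step drawn here, read from left to right, is a 1,3-dipolar cycloaddition of an azomethine imine to an alkene.

Look at the left-hand molecule atom by atom. Three of its atoms matter here: C2, N1 and N9. C2 is a methylene end, joined to N1 by a double bond. N1 bears a methyl group and a formal positive charge. N9 is bonded to N1, and it bears a formal negative charge and the methoxycarbonyl group. In the second molecule, C6 is a methylene end, joined by a double bond to C8, and C8 carries a hydrogen and a cyclopropyl group.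

Now compare the right-hand side. The product has a five-membered ring. Walk round it from N9 and you meet N1, C2, C8 and C6, and then N9 again. So the carbon that bears the cyclopropyl group is bonded to C2 on the right, and the methylene end C6 is bonded to N9. Two bonds form, C2-C8 and N9-C6. C2-N1 drops to a single bond, and C8-C6 drops to a single bond. The formal charges on N1 and N9 are gone on the right. The cyclopropyl group stays on C8 with its ring drawn intact on both sides, and the methyl group and the methoxycarbonyl group stay on their nitrogens.

We need two conventions to read what comes next. What follows is electronic energy at B3LYP-D3(BJ)/def2-SVP in the gas phase, with each barrier counted from the complex of the two partners, wherever nothing else is named. Charges are IAO charges and bond orders are Wiberg bond orders in the IAO basis.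

Now take the pair C2 and C8 and the pair N9 and C6, the atoms that are to be joined. Once 3% of the stretch of the path in which the bonds change lies behind, the electronic energy at B3LYP-D3(BJ)/def2-SVP in the gas phase has come to 5.7 kcal/mol above the complex of the two partners; C2-C8 measures 2.75 Å (bond order 0.06), N9-C6 measures 2.69 Å (0.05).

Where does the transition state lie? The transition state comes at 46% of the stretch of the path in which the bonds change. How high does it stand? The calculation finds a barrier that comes to 13.6 kcal/mol above the complex of the two partners, in electronic energy at B3LYP-D3(BJ)/def2-SVP in the gas phase. Beside it stands a barrier that comes to 15.9 kcal/mol above the complex of the two partners, in electronic energy at ωB97M-V/def2-TZVP//B3LYP-D3(BJ)/def2-SVP in the gas phase. Is this transition state early or late? Early or late is judged here by the bond orders: on average the two forming bonds have come 35% of their way at the transition state (early under 40%, late over 60%), which makes it early; the place on the way, in per cent of the stretch, is a second measure. The path has a single stage. The computed transition state has the exo shape, with the cyclopropyl group as the reference group on the alkene.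

Now look at C2-C8 and N9-C6 in the transition state itself. Once 46% of the stretch of the path in which the bonds change lies behind, the electronic energy at B3LYP-D3(BJ)/def2-SVP in the gas phase has come to 13.6 kcal/mol above the complex of the two partners; C2-C8 measures 2.18 Å (bond order 0.39), N9-C6 measures 2.28 Å (0.29).

From the point at 46% of that stretch the energy has 50.3 kcal/mol yet to fall to the minimum at the product end of the path. The step as a whole comes with a -36.7 kcal/mol reaction energy between the minima at the two ends of the path, in electronic energy at B3LYP-D3(BJ)/def2-SVP in the gas phase.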